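The forecaster thought at once of a cycloaddition in which one molecule lends a chain of four atoms and the other a double bond. I follow that thought with the structures in front of me. Partner A is `[CH2:6]=[C:2](C)[C:5](C)=[O:3]`, which bears C2, O3, C5 and C6, and partner B is `[CH:4]1=[CH:1]CC1`, which bears C1 and C4. The chain in partner A runs C6, C2, C5, O3. The double bond of partner B is C1-C4, and it sits in a ring of four carbons. C6-C1 forms. O3-C4 forms. The product is `CC1=C(C)O[C@@H]2CC[C@@H]2C1`, a ring of six atoms with one oxygen, joined to the four-membered ring along one edge.

Now the forecaster's reasoning, step by step. The forecaster reasoned that the two ends of the chain are unlike, and it reasoned that the two new bonds would therefore advance unequally. It expected the carbon-carbon contact to be the tighter one, since the largest orbital coefficients should meet there. It expected the carbon-oxygen contact to stay longer, since the carbonyl oxygen should be a poorer terminus at long range. For the barrier, the forecaster argued that the small ring should make the alkene carbons easier to pyramidalise. That should take something off the barrier. The forecaster thought the methyl group on C2 would work the other way. It thought the cisoid shape of the enone would cost something as well. Unactivated partners in the gas phase should then set the scale of the guess. The forecaster judged both new bonds to be still long at the saddle point, and it judged the ring to be only partly developed. It concluded that the transition state would be central.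

I turn to the calculation. Geometry comes before energy. The reacting atoms form a ring of six at the saddle point, and the approach is exo. I take the carbon-carbon contact. The optimised saddle point has C6-C1 measuring 2.03 Å at the transition state. The forecast of 2.15 Å for C6-C1 came out 0.12 Å too long, which counts as a hit. I commit to that and move to the oxygen end. There I find O3-C4 measuring 2.18 Å. On this second distance, the forecast of 2.35 Å for O3-C4 came out 0.17 Å too long. For scale I note the end of the path, with C6-C1 measuring 1.54 Å at the product end of the path and O3-C4 measuring 1.40 Å.

What moves at the saddle point? The structure carries a single imaginary frequency of 527i cm-1. Within that mode, C6-C1 makes up 79% of the stretching of the two forming bonds in the imaginary mode.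

Now the energy. I fix the convention once: barriers are counted from the separated molecules; unless something else is named they are given in electronic energy, in the gas phase, at ωB97M-V/def2-TZVP//B3LYP-D3(BJ)/def2-SVP. I look at the cost of bending each molecule. The 16.8 kcal/mol of electronic energy to distort partner A, the 10.4 kcal/mol of electronic energy to distort partner B and the electronic interaction energy of -10.0 kcal/mol between them add up to the barrier of 17.2 kcal/mol in electronic energy above the separated molecules at B3LYP-D3(BJ)/def2-SVP in the gas phase. That is the value at the geometry's own level. The refined single point yields a barrier in electronic energy above the separated molecules at ωB97M-V/def2-TZVP//B3LYP-D3(BJ)/def2-SVP in the gas phase that comes to 24.3 kcal/mol. The blind forecast of 27.0 kcal/mol for the barrier in electronic energy above the separated molecules at ωB97M-V/def2-TZVP//B3LYP-D3(BJ)/def2-SVP in the gas phase came out 2.7 kcal/mol too high. The other side of the hill is a -31.7 kcal/mol reaction energy in electronic energy between the separate, relaxed molecules of the two sides at ωB97M-V/def2-TZVP//B3LYP-D3(BJ)/def2-SVP in the gas phase.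

One question remains: how far along are the bonds at the top? I need a definition here: by bond order is meant the Wiberg bond order in the IAO basis, by charge the IAO charge, at B3LYP-D3(BJ)/def2-SVP. Then I go bond by bond. C6-C1 has made 46% of its change in bond order at the transition state. O3-C4 has made 28% of its change in bond order. The two combine simply: on average the two forming bonds stand at 37% of their change in bond order. As to where the saddle point lies on the path, the blind forecast that the transition state would be central does not hold: the transition state is early.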